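The question is this: for the reaction `CC(N)(O)[CH2:8][CH3:3].[CH:7]#[CH:4]>>CC(N)(O)[CH:8]=[CH2:3].[CH2:7]=[CH2:4]`, which bonds change, in what sequence, where does the transition state lie and how high is the barrier?

In `CC(N)(O)[CH2:8][CH3:3]`, C8 is a methylene carbon bonded to a quaternary carbon, and that quaternary carbon carries a methyl group, an amino group and a hydroxy group. C3 is the terminal methyl carbon on C8, so the reacting end of this molecule is an ethyl group. The nitrogen and the oxygen sit on the carbon next to C8, and neither C8 nor C3 carries one of them directly. H8 sits on C8 and H3 sits on C3. In the partner `[CH:7]#[CH:4]`, C4 and C7 are joined by a triple bond, with one hydrogen on each.

Comparing the two sides, C4-H8 and C7-H3 form. C8-H8 and H3-C3 break. C8-C3 rises to a double bond. C4-C7 is drawn as a triple bond on the left and as a double bond on the right. On the right, `[CH2:3]=[CH:8]C(C)(N)O` has a vinyl group on the same quaternary carbon, and `[CH2:7]=[CH2:4]` is the alkene made from the partner. The reacting atoms C8, H8, C4, C7, H3 and C3 form a ring of six atoms at the transition state.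

Four things can be estimated from these structures: the barrier, the sequence of the new bonds, the place of the transition state and the number of stages. The forecaster reasoned that the carbon-hydrogen bonds of an ordinary saturated ethyl group were strong, and it expected a high barrier from them. The forecaster argued that partial radical character would be better tolerated at C8 than at the terminal C3. It concluded that C4-H8 should form ahead of C7-H3. The forecaster judged that a change only mildly downhill, with two strong bonds to break, should place the transition state near the middle of the path. The forecaster pictured no intermediate, and it expected a single continuous stage.

Now the path, read from the reactant end. What follows is electronic energy at B3LYP-D3(BJ)/def2-SVP in the gas phase wherever nothing else is named, with each barrier counted from the complex of the two partners. Bond orders are Wiberg bond orders in the IAO basis. Four distances are the ones to watch in the molecule: the two bonds to hydrogen on the ethyl side and the two contacts on the side of the partner. 25% into the stretch of the path in which the bonds change, the electronic energy at B3LYP-D3(BJ)/def2-SVP in the gas phase stands at 27.3 kcal/mol above the complex of the two partners; C4-H8 is 1.72 Å long (bond order 0.11), C7-H3 is 1.73 Å long (0.10), C8-H8 is 1.12 Å long (0.83), H3-C3 is 1.11 Å long (0.86).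

Where does the transition state lie? The transition state lies at 52% of the stretch of the path in which the bonds change. The blind forecast that the transition state would be central holds: judged by how far the bond changes have come, the transition state is central. What do the four bonds look like at the saddle point? 52% into the stretch of the path in which the bonds change, the electronic energy at B3LYP-D3(BJ)/def2-SVP in the gas phase stands at 40.6 kcal/mol above the complex of the two partners; C4-H8 is 1.41 Å long (bond order 0.42), C7-H3 is 1.42 Å long (0.40), C8-H8 is 1.32 Å long (0.51), H3-C3 is 1.31 Å long (0.54).

How high is the climb to this point? The calculation finds a barrier in electronic energy above the complex of the two partners at B3LYP-D3(BJ)/def2-SVP in the gas phase that comes to 40.6 kcal/mol. Beside it stands a barrier in electronic energy above the complex of the two partners at ωB97M-V/def2-TZVP//B3LYP-D3(BJ)/def2-SVP in the gas phase that comes to 48.5 kcal/mol. The blind forecast of 50.0 kcal/mol for the barrier in electronic energy above the complex of the two partners at B3LYP-D3(BJ)/def2-SVP in the gas phase lies 9.4 kcal/mol over the calculated value.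

Do the bonds change together or one after the other? On the side of the partner, C4-H8 is half changed at 54% of the stretch of the path in which the bonds change, and C7-H3 is half changed at 55% of that stretch. The blind forecast that C4-H8 would change before C7-H3 along the path does not hold: along the path C4-H8 and C7-H3 change together. The ethyl side is the next to examine: C8-H8 is half changed at 53% of the stretch of the path in which the bonds change, and H3-C3 is half changed at 54% of that stretch. For this pair, along the path C8-H8 and H3-C3 change together. The saddle point itself allows the same comparison for each pair. For the forming pair, C4-H8 and C7-H3 are about equally far along at the transition state; for the breaking pair, at the transition state, C8-H8 and H3-C3 are about equally far along. As for the course of the whole path, the blind forecast that the path would run in one stage holds: the path has a single stage.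

Beyond the saddle point, the same four distances come up for a second reading. 76% into the stretch of the path in which the bonds change, the electronic energy at B3LYP-D3(BJ)/def2-SVP in the gas phase stands at 18.3 kcal/mol above the complex of the two partners; C4-H8 is 1.12 Å long (bond order 0.82), C7-H3 is 1.12 Å long (0.82), C8-H8 is 1.67 Å long (0.12), H3-C3 is 1.66 Å long (0.13). The point at 76% of that stretch is not the path's end: its energy stands 33.2 kcal/mol above the minimum at the product end of the path. The calculation gives a -14.9 kcal/mol reaction energy in electronic energy between the minima at the two ends of the path at B3LYP-D3(BJ)/def2-SVP in the gas phase.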